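What could the forecaster see? Only the drawn structures, the list of changing bonds, the level and the medium. It saw no number. I put myself in the same seat and read the drawing myself.

The reactant is `C[CH:5](C)[NH:9][C:8](=O)[N:7](N)N`. The products are `C[CH:5](C)[N:7](N)N` and `O=[C:8]=[NH:9]`. C5 is the carbon that bears two methyl groups. In the reactant it is bonded to N9. N9 is bonded to the carbonyl carbon C8, and C8 is bonded to N7, which bears two amino groups. In the product C5 sits on N7. So C5-N7 forms. C5-N9 breaks. N7-C8 breaks. The reacting atoms C5, N9, C8 and N7 make a ring of four atoms at the transition state.

Now the forecaster's reasoning. The forecaster reasoned that a saturated carbon would have to swap one nitrogen for another at a very acute angle. It thought that no good orbital arrangement would be available for such a swap. It expected cation-like character on C5, with both bonds to that carbon very long. The forecaster argued that the two methyl groups should stabilise this character a little. It reasoned that the two amino groups should make N7 a somewhat better nucleophile, and that they should weaken the amide conjugation of N7-C8. Even so, the forecaster expected a very high barrier. For the geometry, it pictured C5 between N9 and N7, with the forming contact expected to be still far from a single bond. The forecaster thought N7-C8 would be only modestly stretched, because the ring should stay closed to keep N7 near C5. The forecaster pictured one bond largely broken, one partly formed and one just starting to stretch, and it concluded that the transition state would be central.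

I turn to the calculation.

The RGD1 data set reports no path followed from this saddle point at a DFT level; it assigned the saddle point to this reaction with a trained classifier. The saddle point and the energies are the set's: electronic energies at B3LYP-D3/TZVP in the gas phase, each side as the set optimised it, each molecule on its own. Ours, at B3LYP-D3(BJ)/def2-SVP on the set's geometries, are the bond orders (Wiberg, IAO basis) and the IAO charges.

I begin with the new bond. The optimised saddle point has C5-N7 at 2.37 Å at the transition state. On that distance, the forecast of 2.30 Å for C5-N7 came out 0.07 Å too short, which counts as a hit. Its bond order comes next: I find C5-N7 with a bond order of 0.26.

The other bond to C5 is the one I ask about now. For the two contacts of C5, C5-N7 at the transition state, 2.37 Å, and C5-N9, 2.39 Å, are about the same. The geometry carries C5-N9 with a bond order of 0.28 at the transition state.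

Now the carbonyl side. The computed structure shows N7-C8 at 1.52 Å. The forecast of 1.60 Å for N7-C8 came out 0.08 Å too long, which counts as a hit. I set the two breaking bonds side by side: the bond order of C5-N9 at the transition state, 0.28, is smaller than that of N7-C8, 0.81. The remaining ring bond appears as N9-C8 with a bond order of 1.53 at the transition state.

How high is the saddle point? The data set's energies give a barrier of 80.4 kcal/mol above the reactant. On the height: the blind forecast of 78.0 kcal/mol for the barrier came out 2.4 kcal/mol too low. The two sides differ by a reaction energy that comes to 24.2 kcal/mol. For the way back I note a reverse barrier above the separate products that comes to 56.2 kcal/mol.

How far has each bond come? In shares of change, C5-N9 stands at 71% of its change in bond order at the transition state, and C5-N7 stands at 27% of its change in bond order. N7-C8 stands at 26% of its change in bond order. On average the three forming and breaking bonds stand at 41% of their change in bond order. As for the look of the saddle point, the blind forecast that the transition state would be central holds: this is a central transition state.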